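Exam question: follow the step `CO[C:3](=[O:7])[CH-:8][N+:9]#[C:1]c1ccccc1>>CO[c:3]1[o:7][c:1](-c2ccccc2)[n:9][cH:8]1` from the reactant end of the path to the product end and locate its transition state.

The reactant end of the path is the open chain `CO[C:3](=[O:7])[CH-:8][N+:9]#[C:1]c1ccccc1`. Read along that chain. C3 carries the methoxy group and a double bond to O7; these atoms belong to the ester group. C3 is joined to C8, the carbon with the formal negative charge and one hydrogen. C8 is joined to N9, the nitrogen with the formal positive charge. N9 has a triple bond to C1, and C1 carries the phenyl ring. O7 and C1 are the two ends of the run O7, C3, C8, N9, C1, and no bond joins them here.

As drawn, from left to right, this step is a ring closure of a C-acyl nitrile ylide to an oxazole.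

The product is `CO[c:3]1[cH:8][n:9][c:1](-c2ccccc2)[o:7]1`, with a five-membered ring. That ring holds O7, C3, C8, N9 and C1, with the methoxy group on C3, the hydrogen on C8 and the phenyl ring on C1. The formal charges are gone from the drawing. C1-O7 is the one new bond, and no bond breaks. C8-C3 gains double-bond character. C3-O7 and C1-N9, double and triple on the left, are ring bonds on the right.

For what comes next, unless the sentence names something else, read every energy as electronic energy at B3LYP-D3(BJ)/def2-SVP in the gas phase and every barrier as measured from the minimum at the reactant end of the path. The charges are IAO charges and the bond orders are of Wiberg's kind, in the IAO basis.

The atoms to watch are C1 and O7. How far apart do they stand at the point to read next? At 24% of the stretch of the path in which the bonds change, the electronic energy at B3LYP-D3(BJ)/def2-SVP in the gas phase is 6.4 kcal/mol above the minimum at the reactant end of the path, with C1-O7 at 2.36 Å (bond order 0.17).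

Where does the transition state lie? The transition state comes at 34% of the stretch of the path in which the bonds change. How high does it stand? The calculation gives a barrier of 6.6 kcal/mol at B3LYP-D3(BJ)/def2-SVP in the gas phase, in electronic energy, above the minimum at the reactant end of the path, next to a barrier of 6.2 kcal/mol at ωB97M-V/def2-TZVP//B3LYP-D3(BJ)/def2-SVP in the gas phase, in electronic energy, above the minimum at the reactant end of the path.

How far has the forming bond C1-O7 travelled in bond order at that saddle point? At the transition state the forming bond stands at 18% of its change in bond order; under 40% counts as early and over 60% as late, so it is early; the per cent of the stretch measures something else, the place on the way. Along the path the bonds change in one stage.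

Where on the stretch does C1-O7 reach the middle of its change? C1-O7 has made half of its change by 64% of the stretch of the path in which the bonds change.

The same two atoms, C1 and O7, are the ones to read at the next point. At 99% of the stretch of the path in which the bonds change, the electronic energy at B3LYP-D3(BJ)/def2-SVP in the gas phase is 15.7 kcal/mol below the minimum at the reactant end of the path, with C1-O7 at 1.46 Å (bond order 0.97). The point at 99% of that stretch is not the path's end: its energy stands 7.2 kcal/mol above the minimum at the product end of the path. The step as a whole comes out with a reaction energy of -22.9 kcal/mol at B3LYP-D3(BJ)/def2-SVP in the gas phase, in electronic energy, between the minima at the two ends of the path.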